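`[CuH:1]<-1<-2(<-[CH:2](CN([C@H]3c4c(CCC3)cccc4)[C@@H]3CC(c4c3cccc4)=O)=[CH2:3]1)<-[P](C(C)C)(C(C)C)CC[P]2(C(C)C)C(C)C`

You asked what happens to this copper hydride when it meets its alkene. Start at the metal: next to Cu1 sit phosphorus atoms, the hydrogen H1 and the alkene C2-C3, held side-on, as this step shows: `[CuH:1]<-1<-2(<-[CH:2](CN([C@H]3c4c(CCC3)cccc4)[C@@H]3CC(c4c3cccc4)=O)=[CH2:3]1)<-[P](C(C)C)(C(C)C)CC[P]2(C(C)C)C(C)C>>[Cu:1]<-1(<-[P](CC[P]1(C(C)C)C(C)C)(C(C)C)C(C)C)[CH2:3][CH2:2]CN([C@H]1c2ccccc2C(C1)=O)[C@@H]1CCCc2c1cccc2`. At the start Cu1 bears bis(diisopropylphosphino)ethane. The phosphorus atoms and their ethane bridge close a chelate ring with Cu1, and that ring stays intact from one side of the step to the other. In the alkene, C3 is a terminal methylene. C2 carries a chain ending in a tertiary amine, and fused carbocycles sit on that nitrogen, among them a ring ketone. The amine, the ketone and the aromatic rings keep all their bonds, and the action belongs to Cu1, H1, C2 and C3. The drawing shows an insertion of an alkene into a copper-hydrogen bond that leaves copper on the end carbon. As the drawing has it, C2-H1 forms while Cu1-H1 and Cu1-C2 break. In the product drawing, Cu1 holds an alkyl group through C3, and C2 has become a methylene.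

The drawing leaves some questions open. Which way round does the copper hydride add to the alkene, and what settled that? The direction of addition was fixed by the drawing and not chosen by the calculation, and the direction that puts Cu1 on C2 is not covered here. Might the ketone take H1 ahead of the alkene? Whether the hydride would take another group of the molecule first was not examined. What spin state applies here? All three points were calculated with paired spins, as a singlet. The energies and structures rest on a neural network potential named OrbMol v2; the potential was trained to reproduce ωB97M-V/def2-TZVPD, and a small network, taught at that level on copper hydride insertions that leave copper on the inner carbon and on like steps at other metals, but on none that leave copper on the end carbon, corrected both geometries and energies.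

Now follow the atoms from the start to the saddle point, beginning with the hydrogen on the metal. Cu1-H1 is 1.58 Å at the start and 1.61 Å in the transition state. Next comes the side-on contact at the inner carbon. Cu1-C2 is 2.15 Å at the start and 2.12 Å at the saddle. Then read the alkene itself. C2-C3 is 1.37 Å at the start and 1.43 Å at the saddle. Last comes the new bond. At the saddle point C2-H1 measures 1.64 Å. No bond lengths are quoted for the end, as too few were checked.

That leaves the energies. Gas-phase electronic energy is meant, counted from the first minimum. The insertion faces a barrier that comes to 7.5 kcal/mol. The barrier is that of a single starting conformer. The second minimum sits 18.3 kcal/mol below the first, and the alkyl complex then faces a return barrier of 25.8 kcal/mol. Keep one caution beside these energies. Electronic energies include no zero-point energy, and a hydrogen moves in this step.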